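Reactant end of the path, before any bond has started to change: `C[CH:2]=[C:4]=O.CC(C)(C)OC[CH:1]=[O:7]>>CC(C)(C)OC[C@@H:1]1[C@H:2](C)[C:4](=O)[O:7]1`. As drawn, from left to right, this step is a [2+2] cycloaddition of a ketene with a carbonyl compound to a beta-lactone.

Note to self: take the partners one at a time. The ketene `C[CH:2]=[C:4]=O` has a cumulated run of three atoms: C2 is doubly bonded to C4, and C4 is doubly bonded to an oxygen. C2 carries one hydrogen and one methyl group. C4 carries nothing beyond its two double bonds.

The other partner is the aldehyde `CC(C)(C)OC[CH:1]=[O:7]`. Here C1 is doubly bonded to O7, and O7 carries nothing else. C1 also carries one hydrogen and a methylene group. That methylene is joined to an ether oxygen, and the ether oxygen to a tert-butyl group, so the substituent on C1 is a tert-butoxymethyl group. The ether oxygen is separated from C1 by that one methylene.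

Now the changes, read straight off the drawing. Two bonds form. C2-C1 is a new bond between the methyl-bearing carbon of the ketene and the aldehyde carbon. C4-O7 is a new bond between the central carbon of the ketene and the aldehyde oxygen. Keep the pairing straight: carbon to carbon on one side, carbon to oxygen on the other. C2-C4 drops to a single bond. C1-O7 drops to a single bond. No atom leaves either partner, so everything in the two reactants reappears in one molecule.

That molecule is `CC(C)(C)OC[C@@H:1]1[C@H:2](C)[C:4](=O)[O:7]1`, a four-membered ring of three carbons and one oxygen. Walking round it by label: C1, C2, C4, O7, back to C1. C4 is now the carbonyl carbon of the lactone, still doubly bonded to its outer oxygen, and O7 is the ring oxygen. C1 ends up with its hydrogen, its tert-butoxymethyl group, O7 and C2. C2 ends up with its hydrogen, its methyl group, C1 and C4. Both C1 and C2 are drawn as stereocentres in the product, while neither partner has one. The methyl group and the tert-butoxymethyl group stand on neighbouring ring carbons, and the ether link outside the ring takes part in no bond change as drawn.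

How far a bond has come means the share that it has made of its change in Wiberg bond order between the path's two ends; energies are electronic, at B3LYP-D3(BJ)/def2-SVP, in the gas phase, counted from the complex of the two partners. The barrier comes to 26.2 kcal/mol, the reaction energy to -27.8 kcal/mol. The saddle point in numbers: C2-C1 2.28 Å (bond order 0.31) and C4-O7 1.82 Å (bond order 0.41). There the two forming bonds have come 35% of their way on the mean; in its class, 342 steps computed alike, the median is 34% and eight of ten lie between 29% and 41%: this step lies inside that span. These steps split at their median reaction energy, -30.7 kcal/mol: the more downhill half has its saddle points at a median of 32%, the other half at 36%: 4 points apart, the more downhill half the less far along, but step by step the tie is weak (a correlation of +0.33 between reaction energy and progress; under +0.50): in this class the two halves do not part clearly; this step is of the less downhill half. Its class beside two others computed alike, in the order of their median reaction energies; each gives that median and the median of how far the bonds have come at the saddle points: a 1,3-dipolar cycloaddition of an azomethine imine to an alkene, 120 steps: -37.5 kcal/mol, 31%; this step's class, 342 steps: -30.7 kcal/mol, 34%; a retro-Diels-Alder loss of an alkyne from a 7-oxanorbornadiene to a furan, 90 steps: +11.2 kcal/mol, 60%. Eight of ten or more of the steps of this step's class keep within 7 points of its median; allow for as much on a next step of the class.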